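Start with the bonds that have to be made and broken, and read the carbon labels straight off the reaction (a hydrogen that leaves takes the number of the carbon it starts on): `Fc1c(F)c(F)c([C:2]2=[CH:8][CH2:3]C[CH2:5]2)c(F)c1F>>Fc1c(F)c(F)c([C:2]2=[CH:5]C[CH:3]=[CH:8]2)c(F)c1F.[H][H]`. As drawn, from left to right, this step is a loss of dihydrogen from a five-membered ring (a 1,4-elimination across the ring). You have one bond that forms, H3-H5, and two that break, H3-C3 and C5-H5. The three remaining bonds on your list, all inside the ring, change their order.

What is the reactant? It is a cyclopentene ring carrying a benzene ring with five fluorines on it. Where does that aryl group stand? It stands on C2, one end of the ring double bond C8-C2. C2 bears no hydrogen, and C8 bears one. Walk round the ring from C8 and you meet C3, then a methylene carbon with no label, then C5, which is bonded to C2. Count them and you have five ring atoms, with the unlabelled carbon between C3 and C5.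

What sits at the two carbons that give up a hydrogen? C3 is a methylene carbon: it bears H3 and a second hydrogen, and its ring neighbours are C8 and the unlabelled carbon. C5 is a methylene carbon as well: it bears H5 and a second hydrogen, and its ring neighbours are C2 and the unlabelled carbon. All five fluorines stand on the aryl ring, and the five-membered ring carries none.

And what is new on the product side? H3 and H5 leave as `[H][H]`. In the ring, C3-C8 rises to a double bond, C2-C5 rises to a double bond, and C8-C2 drops to a single bond. You now have a cyclopentadiene ring, `Fc1c(F)c(F)c([C:2]2=[CH:5]C[CH:3]=[CH:8]2)c(F)c1F`, in which C3 and C5 each bear one hydrogen.

In this class one molecule passes through the saddle point; level, geometries and harmonic frequencies: B3LYP-D3(BJ)/def2-SVP; an ideal gas, 298.15 K, 1 atm; barriers count from the reactant at its lowest located minimum. The Gibbs free energy of activation is the electronic barrier plus the changes in zero-point energy and thermal enthalpy, plus the entropy term, which is minus the temperature times the change in entropy. In electronic energy 61.1 kcal/mol, in free energy 56.5 kcal/mol: this reaction's correction comes to -4.6 kcal/mol. 159 reactions of the class are counted: their median correction is -4.1 kcal/mol, and four of five run from -4.8 kcal/mol to -3.7 kcal/mol; here it lies inside that range. Among these reactions a correction of -4.1 kcal/mol brought the electronic barrier to the one in free energy, within a margin of 0.7 kcal/mol, in at least four cases in five. For this reaction the median correction gives 57.0 kcal/mol, the computed barrier 56.5 kcal/mol: a gap of 0.5 kcal/mol, inside the margin.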